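Let us start with what the drawing tells us. The reactant is `C=C=C(O)C1(C)CO1`, and with labels it is `C=[C:6]=[C:1]([OH:5])[C:9]1(C)CO1`. C1 carries the hydroxyl oxygen O5, it is double-bonded to the central allene carbon C6, and it holds the quaternary carbon C9. C9 belongs to a three-membered epoxide ring and also bears a methyl group. C6 continues into a terminal methylene end.

Now the product, `[H]/[O+:5]=[C-:1]/[C:6](=C)[C:9]1(C)CO1`. The epoxide ring and its methyl group are still there, untouched as drawn. What has moved is the whole epoxide-bearing carbon. The bond C9-C1 breaks, and the bond C9-C6 forms. C1-C6, drawn double in the reactant, drops to a single bond. C1-O5, drawn single in the reactant, rises to a double bond, and the drawing puts a positive formal charge on O5 and a negative one on C1. C1 is left with two neighbours, O5 and C6, while C6 keeps its methylene end and now holds C9.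

At the saddle point C9, C1 and C6 form a three-membered ring of reacting atoms, and the changing bond C1-O5 lies outside that ring.

We write the whole step once more as `C=[C:6]=[C:1]([OH:5])[C:9]1(C)CO1>>[H]/[O+:5]=[C-:1]/[C:6](=C)[C:9]1(C)CO1`. The geometries come from B3LYP-D3(BJ)/def2-SVP, and every other level is a single point on those structures.

Here are the questions we put on the board. How high is the barrier for this shift of C9? What does each of the other levels say for the same saddle point? What does the product end cost?

Before any energy, our convention: what follows is electronic energy at B3LYP-D3(BJ)/def2-SVP in the gas phase wherever nothing else is named, with each barrier counted from the minimum at the reactant end of the path.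

For the climb itself, keeping the structures of the saddle point and of the minima on both sides as B3LYP-D3(BJ)/def2-SVP gave them, the barrier in electronic energy above the minimum at the reactant end of the path in the gas phase is 65.5 kcal/mol at B3LYP-D3(BJ)/def2-SVP, 66.4 kcal/mol at B3LYP/def2-SVP, 65.7 kcal/mol at M06-2X/def2-TZVP and 65.1 kcal/mol at ωB97M-V/def2-TZVP.

Next the two ends of the path. The geometry's own level yields a reaction energy in electronic energy between the minima at the two ends of the path at B3LYP-D3(BJ)/def2-SVP in the gas phase that comes to 23.6 kcal/mol. Leaving its dispersion term away, we find a reaction energy in electronic energy between the minima at the two ends of the path at B3LYP/def2-SVP//B3LYP-D3(BJ)/def2-SVP in the gas phase that comes to 24.4 kcal/mol. Then comes a reaction energy in electronic energy between the minima at the two ends of the path at M06-2X/def2-TZVP//B3LYP-D3(BJ)/def2-SVP in the gas phase that comes to 24.3 kcal/mol. The remaining entry is a reaction energy in electronic energy between the minima at the two ends of the path at ωB97M-V/def2-TZVP//B3LYP-D3(BJ)/def2-SVP in the gas phase that comes to 21.3 kcal/mol.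

Now the shifts of the barrier, in the same order of levels. In electronic energy in the gas phase, the change from B3LYP-D3(BJ)/def2-SVP to B3LYP/def2-SVP//B3LYP-D3(BJ)/def2-SVP moves the barrier, counted from the minimum at the reactant end of the path, by 0.9 kcal/mol, which counts as about the same. In electronic energy in the gas phase, the change from B3LYP-D3(BJ)/def2-SVP to M06-2X/def2-TZVP//B3LYP-D3(BJ)/def2-SVP moves the barrier, counted from the minimum at the reactant end of the path, by 0.2 kcal/mol, which counts as about the same. In electronic energy in the gas phase, the change from B3LYP-D3(BJ)/def2-SVP to ωB97M-V/def2-TZVP//B3LYP-D3(BJ)/def2-SVP moves the barrier, counted from the minimum at the reactant end of the path, by 0.4 kcal/mol, which counts as about the same.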